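Question: how high is the barrier when hydrosulfide displaces bromide from the bromoether, and what does that figure depend on?

The reaction is `[SH-:3].COC[CH2:7][Br:6]>>COC[CH2:7][SH:3].[Br-:6]`. C7 is a methylene carbon that bears the bromine Br6 and, on its other side, a second methylene group that carries the methoxy oxygen. The oxygen is thus one carbon removed from C7. The partner is the anion `[SH-:3]`, whose sulfur S3 holds the formal negative charge. In the same step S3-C7 forms and C7-Br6 breaks, and the charge ends on Br6.

From the structures one would expect an attack of the sulfur on the side of the carbon opposite to the bromine. The forecaster reasoned that a primary carbon should leave this approach open. It reasoned that the ether oxygen would pull electron density away and should make the carbon a somewhat better electrophile than in a plain alkyl bromide. The forecaster thought that a polarizable nucleophile and a good leaving group would spread the charge at the saddle point, so the climb should stay moderate in a polar continuum. For the reaction energy the forecaster argued that the charge would pass to a more diffuse anion, and it expected thiol formation to be favourable.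

Now an energy is needed, and with it a convention: unless something else is named, an energy here is an electronic energy at ωB97M-V/def2-TZVP on geometries from B3LYP-D3(BJ)/ma-def2-SVP (with p functions on hydrogen) in a conductor-like polarizable continuum model of acetonitrile, and a barrier is counted from the separated molecules; the geometries were optimised in that medium too. For this saddle point the calculation finds a barrier of 14.2 kcal/mol in electronic energy above the separated molecules at ωB97M-V/def2-TZVP//B3LYP-D3(BJ)/ma-def2-SVP (with p functions on hydrogen) in a conductor-like polarizable continuum model of acetonitrile. The blind forecast of 15.0 kcal/mol for the barrier in electronic energy above the separated molecules at ωB97M-V/def2-TZVP//B3LYP-D3(BJ)/ma-def2-SVP (with p functions on hydrogen) in a conductor-like polarizable continuum model of acetonitrile lies 0.8 kcal/mol over the calculated value and counts as a hit. The two sides of the equation are linked by a -30.7 kcal/mol reaction energy in electronic energy between the separate, relaxed molecules of the two sides at ωB97M-V/def2-TZVP//B3LYP-D3(BJ)/ma-def2-SVP (with p functions on hydrogen) in a conductor-like polarizable continuum model of acetonitrile. On the energy of reaction, the blind forecast of -11.0 kcal/mol for the reaction energy in electronic energy between the separate, relaxed molecules of the two sides at ωB97M-V/def2-TZVP//B3LYP-D3(BJ)/ma-def2-SVP (with p functions on hydrogen) in a conductor-like polarizable continuum model of acetonitrile lies 19.7 kcal/mol over the calculated value.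

The starting point of the count comes next. The anion and the bromide form a complex on the way to the saddle point, and from that minimum the same saddle point stands at a barrier of 16.2 kcal/mol in electronic energy above the complex of the two partners at ωB97M-V/def2-TZVP//B3LYP-D3(BJ)/ma-def2-SVP (with p functions on hydrogen) in a conductor-like polarizable continuum model of acetonitrile. At the level of the geometries themselves, counted from the complex of the two partners the barrier in electronic energy at B3LYP-D3(BJ)/ma-def2-SVP (with p functions on hydrogen) in a conductor-like polarizable continuum model of acetonitrile is 1.3 kcal/mol higher than counted from the separated molecules. The depth of the complex is no sharp number here: in a double-zeta basis close partners borrow each other's basis functions, and that lowers both the complex and the transition state by a few kcal/mol against the separated molecules.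

What remains is the level of theory: with the saddle point and the minima on both sides kept as optimised at B3LYP-D3(BJ)/ma-def2-SVP (with p functions on hydrogen), the barrier in electronic energy above the separated molecules in a conductor-like polarizable continuum model of acetonitrile comes to 11.0 kcal/mol at B3LYP-D3(BJ)/ma-def2-SVP (with p functions on hydrogen), 8.8 kcal/mol at B3LYP-D3(BJ)/def2-TZVP, 13.7 kcal/mol at M06-2X/def2-TZVP and 14.2 kcal/mol at ωB97M-V/def2-TZVP.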